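At the saddle point of the step `[H]/N=[C:1](\N)[C:6](=C)/[CH:7]=[N:2]/N>>[H]/N=[C:1](\N)[N:2](N)[CH:7]=[C:6]=C`, the reacting atoms form a ring of four atoms: C1, C6, C7 and N2.

What do the drawn structures say about those atoms? In the reactant, C1 carries an amino group and a nitrogen held by a double bond, and it is bonded to C6. C6 bears a methylene end and is joined to C7. C7 is double-bonded to N2, which carries an amino group of its own. In the product, C1 is bonded to N2. The new bond C1-N2 forms, C1-C6 breaks, C6-C7 rises to a double bond and C7-N2 drops to a single bond. C7, C6 and the methylene carbon end up as a chain with two double bonds in a row.

Where do the structures behind the energies come from? The saddle point and the minima on both sides were optimised at B3LYP-D3(BJ)/def2-SVP in the gas phase. Every other level is a single point on those geometries.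

Three questions are open. How high is the barrier at each level? How far apart do the two ends of the path lie at each level? And how far does each barrier stand from the number at the geometry's own level?

Take the barrier. For the energies, energies are given in electronic energy at B3LYP-D3(BJ)/def2-SVP in the gas phase, unless something else is named, and a barrier is counted from the minimum at the reactant end of the path. The passage of C1 from C6 to N2 comes with a barrier in electronic energy above the minimum at the reactant end of the path at B3LYP-D3(BJ)/def2-SVP in the gas phase that comes to 77.7 kcal/mol. A single point on the same structures gives a barrier in electronic energy above the minimum at the reactant end of the path at B3LYP/def2-SVP//B3LYP-D3(BJ)/def2-SVP in the gas phase that comes to 77.9 kcal/mol. The remaining level yields a barrier in electronic energy above the minimum at the reactant end of the path at M06-2X/def2-TZVP//B3LYP-D3(BJ)/def2-SVP in the gas phase that comes to 76.9 kcal/mol.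

Now the two ends of the path. Between reactant and product, the step carries a reaction energy in electronic energy between the minima at the two ends of the path at B3LYP-D3(BJ)/def2-SVP in the gas phase that comes to 22.9 kcal/mol. The single points on the same two minima give a reaction energy in electronic energy between the minima at the two ends of the path at B3LYP/def2-SVP//B3LYP-D3(BJ)/def2-SVP in the gas phase that comes to 22.9 kcal/mol. The remaining level yields a reaction energy in electronic energy between the minima at the two ends of the path at M06-2X/def2-TZVP//B3LYP-D3(BJ)/def2-SVP in the gas phase that comes to 20.1 kcal/mol.

That leaves the distance of each barrier from the geometry's own level, taken in the same order. The dispersion term comes up for the opening comparison. At B3LYP-D3(BJ)/def2-SVP, in electronic energy, the D3(BJ) dispersion term moves the barrier, counted from the minimum at the reactant end of the path, by 0.2 kcal/mol, which counts as about the same. The other comparison spans a change of both method and basis set. Going from B3LYP-D3(BJ)/def2-SVP to M06-2X/def2-TZVP//B3LYP-D3(BJ)/def2-SVP, in electronic energy in the gas phase, moves the barrier, counted from the minimum at the reactant end of the path, by 0.8 kcal/mol, which counts as about the same.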